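`C1CC1[N+:8](=[CH2:5])[O-:4].CO[C:7](C)=[CH2:1]`

Five atoms, O4, N8, C5, C1 and C7, form the ring of the reacting atoms at the saddle point of this step: `C1CC1[N+:8](=[CH2:5])[O-:4].CO[C:7](C)=[CH2:1]>>CO[C@@:7]1(C)[O:4][N:8](C2CC2)[CH2:5][CH2:1]1`. The step drawn here, read from left to right, is a 1,3-dipolar cycloaddition of a nitrone to an alkene.

What can be read off the structures? In `[CH2:5]=[N+:8]([O-:4])C1CC1`, C5 is a methylene end double-bonded to N8, and N8 also carries O4 and the cyclopropyl group, with a positive formal charge on N8 and a negative one on O4. In `[CH2:1]=[C:7](C)OC`, C7 carries the methoxy and methyl groups and is double-bonded to the methylene carbon C1. Two bonds form, C5-C1 and O4-C7. C5-N8 drops to a single bond, and C1-C7 drops to a single bond. The product `CO[C@:7]1(C)[CH2:1][CH2:5][N:8](C2CC2)[O:4]1` has a five-membered ring of O4, N8, C5, C1 and C7.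

The saddle point and the minima on both sides were optimised at B3LYP-D3(BJ)/def2-SVP for the gas phase, and every other level here is a single point on those geometries. The saddle point is exo, with methyl as the reference group. What has to be known now? How high is this barrier, and how far does its value depend on the level at which the energy of these same structures is taken? Each shift needs a size and a direction. To fix the terms, unless the sentence names something else, read every energy as electronic energy at B3LYP-D3(BJ)/def2-SVP in the gas phase and every barrier as measured from the separated molecules.

The shifts come ahead of the barriers themselves. What does a single point at B3LYP/6-31G(d) do? Set against B3LYP-D3(BJ)/def2-SVP, B3LYP/6-31G(d)//B3LYP-D3(BJ)/def2-SVP raises the barrier, counted from the separated molecules, by 8.3 kcal/mol; both barriers are in electronic energy in the gas phase. And what of the dispersion term itself? At B3LYP-D3(BJ)/def2-SVP, in electronic energy, the D3(BJ) dispersion term lowers the barrier, counted from the separated molecules, by 8.7 kcal/mol. The same question goes to M06-2X/6-311+G(d,p). Set against B3LYP-D3(BJ)/def2-SVP, M06-2X/6-311+G(d,p)//B3LYP-D3(BJ)/def2-SVP raises the barrier, counted from the separated molecules, by 5.2 kcal/mol; both barriers are in electronic energy in the gas phase. It goes also to ωB97M-V/def2-TZVP. Set against B3LYP-D3(BJ)/def2-SVP, ωB97M-V/def2-TZVP//B3LYP-D3(BJ)/def2-SVP raises the barrier, counted from the separated molecules, by 6.7 kcal/mol; both barriers are in electronic energy in the gas phase.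

Shifts alone leave the height open, and a careful reader takes each height with its level attached. The reference value is a barrier that comes to 8.2 kcal/mol above the separated molecules, in electronic energy at B3LYP-D3(BJ)/def2-SVP in the gas phase. The first single point yields a barrier that comes to 16.5 kcal/mol above the separated molecules, in electronic energy at B3LYP/6-31G(d)//B3LYP-D3(BJ)/def2-SVP in the gas phase. The second yields a barrier that comes to 16.9 kcal/mol above the separated molecules, in electronic energy at B3LYP/def2-SVP//B3LYP-D3(BJ)/def2-SVP in the gas phase. Then stands a barrier that comes to 13.4 kcal/mol above the separated molecules, in electronic energy at M06-2X/6-311+G(d,p)//B3LYP-D3(BJ)/def2-SVP in the gas phase. The last entry in the series is a barrier that comes to 14.9 kcal/mol above the separated molecules, in electronic energy at ωB97M-V/def2-TZVP//B3LYP-D3(BJ)/def2-SVP in the gas phase.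

One question remains: where do the two sides of the step lie relative to each other, level by level? The reference value for the step is a reaction energy of -34.1 kcal/mol between the separate, relaxed molecules of the two sides, in electronic energy at B3LYP-D3(BJ)/def2-SVP in the gas phase. The first single point assigns it a reaction energy of -29.4 kcal/mol between the separate, relaxed molecules of the two sides, in electronic energy at B3LYP/6-31G(d)//B3LYP-D3(BJ)/def2-SVP in the gas phase. The second assigns it a reaction energy of -27.2 kcal/mol between the separate, relaxed molecules of the two sides, in electronic energy at B3LYP/def2-SVP//B3LYP-D3(BJ)/def2-SVP in the gas phase. Next in the same order comes a reaction energy of -38.8 kcal/mol between the separate, relaxed molecules of the two sides, in electronic energy at M06-2X/6-311+G(d,p)//B3LYP-D3(BJ)/def2-SVP in the gas phase. The last of the five levels brings a reaction energy of -38.5 kcal/mol between the separate, relaxed molecules of the two sides, in electronic energy at ωB97M-V/def2-TZVP//B3LYP-D3(BJ)/def2-SVP in the gas phase.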